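`C[C:6]([CH3:9])=[CH:3]/[C:1](C)=[N:8]/C(F)(F)F`

The nitrogen N8 carries a trifluoromethyl group, the carbon C1 double-bonded to it carries a methyl group, and C3 next to C1 bears one hydrogen. At the other end of the chain stands C6 with two methyl groups, and one of these is C9, which holds H9. The reaction as drawn is `C[C:6]([CH3:9])=[CH:3]/[C:1](C)=[N:8]/C(F)(F)F>>C[C:6](=[CH2:9])/[CH:3]=[C:1](/C)[NH:8]C(F)(F)F`.

As drawn, from left to right, this step is a [1,5] sigmatropic shift of hydrogen from a methyl group, cis to the imine carbon and facing the lone pair of nitrogen, to the nitrogen of a 1-azadiene, giving a dienamine.

The chain of the azadiene runs C9, C6, C3, C1, N8, with H9 on C9 at one end and the lone pair on N8 at the other. Two double bonds stand in this chain, C6-C3 and C1-N8, with the single bond C3-C1 between them. Hydrogen H9 is the one atom that changes its partner: the H9-C9 bond breaks and the H9-N8 bond forms. C6-C3 drops to a single bond, and C1-N8 drops to a single bond. C9-C6 rises to a double bond, and C3-C1 rises to a double bond. In the product, C9 is a methylene end, and N8 bears the former H9 beside its trifluoromethyl group.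

B3LYP-D3(BJ)/def2-SVP for energies, geometries and harmonic frequencies alike, an ideal gas at 298.15 K and 1 atm; in this class one molecule passes through the saddle point, and barriers count from the reactant at its lowest located minimum. A free energy of activation holds more than the electronic barrier: the changes in zero-point energy and thermal enthalpy, and the entropy change times minus the temperature. The electronic barrier of this step, 24.5 kcal/mol, becomes 23.2 kcal/mol in free energy: the correction amounts to -1.3 kcal/mol. 193 of this class's steps give a median correction of -1.8 kcal/mol; their middle four fifths span -2.2 kcal/mol to -1.2 kcal/mol; the step told here lies inside that range. The electronic barrier of a further step, lowered by 1.8 kcal/mol, estimates the barrier in free energy; the margin, 0.6 kcal/mol, was enough for at least four in five counted steps. Checked on this step itself: 22.7 kcal/mol from the rule, 23.2 kcal/mol from the calculation, a distance of 0.5 kcal/mol, inside the margin.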